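`O[CH:4]=[O:2].O=[CH:9][OH:3]`

Two acids meet in each member, and in both the molecule `O=CO` supplies the two hydrogens that move: H9 leaves C9 and H3 leaves O3. The other molecule carries the carbonyl group of C4 and O2. In the hydrogen member C4 bears a hydrogen and one hydroxy group; in the hydroxy member it bears two hydroxy groups. The varied group stands directly on an atom that gains a bond, for C4-H9 forms, as does O2-H3. The reacting atoms make up a ring of six atoms at the transition state. The step ends in `O=[C:9]=[O:3]` from the first molecule, and in `O[CH2:4][OH:2]` or `OC(O)O` from the second.

The forecaster reasoned that a hydroxy group on C4 would feed electron density into the carbonyl group and leave C4 a weaker electrophile. It reasoned that two such groups would strongly stabilise the starting molecule. The forecaster argued that a carbon bearing three hydroxy groups would give up all of that stabilisation. The forecaster expected the hydrogen member to have the lower barrier and named a size for the gap.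

Unless something else is named, an energy here is an electronic energy at ωB97M-V/def2-TZVP on geometries from B3LYP-D3(BJ)/def2-SVP in the gas phase, and a barrier is counted from the complex of the two partners. The blind forecast that the hydrogen member would have the lower barrier holds: the barrier in electronic energy above the complex of the two partners at ωB97M-V/def2-TZVP//B3LYP-D3(BJ)/def2-SVP in the gas phase for the hydroxy member, 51.1 kcal/mol, is higher than that for the hydrogen member, 42.7 kcal/mol. On the size of the difference, the blind forecast of 5.0 kcal/mol for the gap by which the hydrogen member would lie below the other, both barriers taken in electronic energy above the complex of the two partners at ωB97M-V/def2-TZVP//B3LYP-D3(BJ)/def2-SVP in the gas phase, came out 3.4 kcal/mol too small. The barrier in electronic energy above the complex of the two partners at ωB97M-V/def2-TZVP//B3LYP-D3(BJ)/def2-SVP in the gas phase of the hydroxy member lies 8.4 kcal/mol above that of the hydrogen member.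

The transition states can now be taken bond by bond. Bond orders are Wiberg bond orders in the IAO basis and charges are IAO charges, at B3LYP-D3(BJ)/def2-SVP. The bond to examine at the changed atom is C4-H9: C4-H9 at the transition state of the hydrogen member, 1.48 Å, and that bond at the transition state of the hydroxy member, 1.47 Å, are about the same. At the far side of H9, H9-C9 at the transition state of the hydrogen member, 1.30 Å, and C9-H9 at the transition state of the hydroxy member, 1.31 Å, are about the same. Then comes the second moving hydrogen, where O3-H3 at the transition state of the hydrogen member, 1.32 Å, is shorter than that bond at the transition state of the hydroxy member, 1.37 Å. For the bond that H3 makes to O2, the two members show O2-H3 at 1.11 Å at the transition state of the hydrogen member and H3-O2 at 1.08 Å at the transition state of the hydroxy member.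

Each member also has its own balance among these bonds. In the first of the pair, at the transition state of the hydrogen member, O2-H3 is further along than C4-H9, and O3-H3 and O2-H3 are about equally far along at the transition state of the hydrogen member. In the second, at the transition state of the hydroxy member, H3-O2 is further along than C4-H9, and at the transition state of the hydroxy member, H3-O2 and O3-H3 are about equally far along. Along the path as a whole, the transition state is central in both members.

The charges return to the atom that carries the change, where the charge on C4 at the transition state of the hydrogen member, 0.34 e, is more negative than that at the transition state of the hydroxy member, 0.61 e. At the oxygen of the same carbonyl group, the charge on O2 at the transition state of the hydrogen member, -0.48 e, is more positive than that at the transition state of the hydroxy member, -0.51 e. On the two moving hydrogens, the charge on H9 at the transition state of the hydrogen member, 0.03 e, and that at the transition state of the hydroxy member, 0.01 e, are about the same, and the charge on H3 at the transition state of the hydrogen member, 0.34 e, and that at the transition state of the hydroxy member, 0.34 e, are about the same.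

The remaining question is where the step ends. At the far end of the path, the reaction energy in electronic energy between the minima at the two ends of the path at ωB97M-V/def2-TZVP//B3LYP-D3(BJ)/def2-SVP in the gas phase for the hydroxy member, 2.2 kcal/mol, is higher than that for the hydrogen member, -2.8 kcal/mol.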